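The diene `CO/[CH:3]=[CH:5]/[CH:1]=[CH2:8]` has a methoxy group on C3, at one end of its four-carbon chain. The other end, C8, is an unsubstituted methylene end, and the inner carbons C5 and C1 each bear one hydrogen. The alkene partner `O=C1C[C:4](=[CH2:6])C(=O)O1` is itaconic anhydride, a five-membered ring of four carbons and one oxygen, with two carbonyl groups joined through that ring oxygen. Its double bond lies outside the ring, between the ring atom C4 and the methylene end C6. C4 has a carbonyl carbon attached on one side and a ring methylene on the other. The new bond C8-C4 joins the unsubstituted end of the diene to that ring carbon, and the new bond C3-C6 joins the methoxy-bearing end to the alkene's methylene. C5-C3 and C8-C1 each drop to a single bond, C4-C6 drops to a single bond, and C1-C5 rises to a double bond. The product `CO[C@H:3]1[CH:5]=[CH:1][CH2:8][C@@:4]2(CC(=O)OC2=O)[CH2:6]1` has a new six-membered ring through these six carbons. In it C3 bears the methoxy group, and C4 is the atom shared by the new ring and the anhydride ring.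

The numbers of 50 reactions of our own computing, each, as drawn, a Diels-Alder reaction, stand together on a card (a summary in numbers, counted over reactions of one class) of this reaction's class; they all pair itaconic anhydride or a monosubstituted alkene with a 1-substituted or 2-substituted open-chain diene, or a 1,1-disubstituted alkene with a 2-substituted one; of each the card counts the path that puts the dienophile's carbonyl group on its double bond exo (away from the diene's inner carbons) and places the carbon that bears it 1,3 to the diene's substituted carbon on the new ring. The setting: electronic energy, ωB97M-V/def2-TZVP//B3LYP-D3(BJ)/def2-SVP, the gas phase; a barrier is measured from the separated molecules. With 16.7 kcal/mol as their median, eight of ten of the card's barriers fall between 15.3 kcal/mol and 22.0 kcal/mol. With each member left out in turn, the median of the others misses its barrier by 2.0 kcal/mol on the mean and comes within two kcal/mol for 72% of them. Without this reaction in the count the card's median, its estimate, is 16.7 kcal/mol. 17.7 kcal/mol is the barrier from this reaction's own calculation. Held against the range that eight in ten of the card's barriers fill, this barrier lies inside it. Estimate and calculation lie 1.0 kcal/mol apart, the estimate too low; on the mean the card errs by 2.0 kcal/mol, so this miss is the smaller. Of the two forming bonds the card counts, in each reaction, the shorter and the longer; at the saddle point, for the shorter forming bond (C3-C6 here) eight of ten of the card's reactions have 2.05 Å to 2.13 Å, the card estimates 2.10 Å, and the calculation gives 2.13 Å; for the longer forming bond (C8-C4 here) eight of ten of the card's reactions have 2.39 Å to 2.50 Å, the card estimates 2.46 Å, and the calculation gives 2.34 Å.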